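The question is which bonds change between which atoms in the step below, and what barrier the step has. Drawn with its labels, the step is `CC(C)(C)[C@@H:3]1[O:5][C:7](=O)[C:1]1(C)C>>CC(C)(C)[CH:3]=[C:1](C)C.O=[C:7]=[O:5]`: a tert-butyl group and a hydrogen sit on C3, two methyl groups sit on C1, and these two carbons are bonded to each other. As drawn, from left to right, this step is a loss of carbon dioxide from a beta-lactone ([2+2] cycloreversion to an alkene).

The reactant holds a ring of four atoms, running C1, C3, O5, C7 and back to C1. C7 is the carbonyl carbon of the lactone: it carries a doubly bonded oxygen outside the ring and has single bonds to O5 and C1. O5 is the ring oxygen, bonded to C3 and C7. C3 is the one stereocentre of the reactant, and its four different substituents are the hydrogen, the tert-butyl group, O5 and C1. C1 bears four carbons: its two methyl groups, C3 and C7.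

Two ring bonds break, C1-C7 and C3-O5, and they stand opposite each other in the ring. No hydrogen moves, and no bond to the tert-butyl group or to a methyl group changes. C1-C3 rises to a double bond, and in the alkene `C[C:1](C)=[CH:3]C(C)(C)C` C1 bears its two methyl groups while C3 bears its hydrogen and the tert-butyl group and is no longer a stereocentre. O5-C7 rises to a double bond as well, and in `O=[C:7]=[O:5]` C7 bears two doubly bonded oxygens.

On geometries from B3LYP-D3(BJ)/def2-SVP throughout: electronic energies in the gas phase, with barriers from the reactant at its lowest located minimum. At B3LYP-D3(BJ)/def2-SVP this step's barrier is 36.1 kcal/mol, at B3LYP-D3(BJ)/def2-TZVP 33.5 kcal/mol: a move by -2.6 kcal/mol. Eight of ten of the 166 steps of its class computed alike show a move between -3.9 kcal/mol and -2.3 kcal/mol, with a median of -3.1 kcal/mol: this step lies inside that span. For a next step of this class computed alike: add the class's median to the barrier at B3LYP-D3(BJ)/def2-SVP and allow for 0.8 kcal/mol: so near the sum came to the barrier at B3LYP-D3(BJ)/def2-TZVP in eight of ten or more of these steps. This step's own sum, 33.0 kcal/mol, misses its barrier at B3LYP-D3(BJ)/def2-TZVP by 0.5 kcal/mol: within the allowance.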